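The bonds to be made, and the double bonds to be reduced to single bonds, are named by their atom labels in the reaction `CC(=O)[N-:7][N+:3](C)=[CH2:1].N#CC[CH:5]=[CH2:8]>>CC(=O)[N:7]1[N:3](C)[CH2:1][CH2:8][C@@H:5]1CC#N`. The step drawn here, read from left to right, is a 1,3-dipolar cycloaddition of an azomethine imine to an alkene. The azomethine imine `CC(=O)[N-:7][N+:3](C)=[CH2:1]` is neutral overall and carries two formal charges on directly bonded nitrogen atoms: N3 bears the positive charge and N7 the negative one. Besides its neighbouring nitrogen, N3 bears a methyl group and a double bond to the methylene carbon C1. N7 bears an acetyl group, attached through the carbonyl carbon. The alkene `N#CC[CH:5]=[CH2:8]` has a terminal double bond. C8 is its methylene end, with two hydrogens. C5 carries one hydrogen and a cyanomethyl group, in which a methylene carbon links C5 to the cyano group. Two bonds form between the partners. The new bond C1-C8 joins the methylene carbon of the azomethine imine to the methylene end of the alkene. The new bond N7-C5 joins the negatively charged nitrogen to the substituted alkene carbon. C1-N3 drops to a single bond, and C8-C5 drops to a single bond. The product `CC(=O)[N:7]1[N:3](C)[CH2:1][CH2:8][C@@H:5]1CC#N` is free of formal charges and holds a new five-membered ring of two nitrogen and three carbon atoms. In it, N7 bears the acetyl group and C5, N3 bears the methyl group and C1, and C5 is a stereocentre with its hydrogen and the cyanomethyl group. The transition state of this step has the exo shape. The geometries come from B3LYP-D3(BJ)/def2-SVP; the barriers, electronic energies in the gas phase, count from the separated molecules. The barrier of this step: 13.0 kcal/mol at B3LYP/def2-SVP; 3.2 kcal/mol at B3LYP-D3(BJ)/def2-SVP; the move, -9.8 kcal/mol. Of its class 95 steps are computed alike: for them that move has a median of -9.6 kcal/mol, and eight of ten lie between -10.3 kcal/mol and -8.2 kcal/mol: this step lies inside that span. In eight of ten or more of these steps the class's median, added to the barrier at B3LYP/def2-SVP, gave the barrier at B3LYP-D3(BJ)/def2-SVP to within 1.4 kcal/mol: on a next step of the class computed alike allow for that much. For this step the sum is 3.4 kcal/mol and the barrier at B3LYP-D3(BJ)/def2-SVP 3.2 kcal/mol: 0.2 kcal/mol apart, within the allowance.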